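I start at the reactant end, with the two molecules as drawn. One is `[O-:9][N+:2]#[C:4]c1cccc(C(F)(F)F)c1`. I read it atom by atom. O9 carries the negative charge, N2 carries the positive one, and C4 is triply bonded to N2. C4 also holds a benzene ring, and that ring bears a trifluoromethyl group at the meta position. The other molecule is `[CH2:3]=[C:7](C)F`. C7 holds a fluorine and a methyl group. C3 is the methylene end of the double bond to C7.

Now I look at what has to come out: `C[C@:7]1(F)[CH2:3][C:4](c2cccc(C(F)(F)F)c2)=[N:2][O:9]1`. I walk round its ring: C4, C3, C7, O9, N2. Five atoms. C4 is joined to C3 there, and O9 is joined to C7, so two bonds form. C4-C3 is one new bond. O9-C7 is the other. C3-C7 drops to a single bond. C4-N2 is triple on the left of the drawing and double on the right. C4 keeps its benzene ring. C7 becomes a ring carbon with four different neighbours: fluorine, the methyl group, O9 and C3. C3 becomes the ring methylene between C4 and C7. O9 ends up between N2 and C7, and the formal charges on N2 and O9 are gone.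

As drawn, from left to right, this step is a 1,3-dipolar cycloaddition of a nitrile oxide to an alkene.

Three things are open. Where on the path does the transition state lie? How high is the climb to it? Do C4-C3 and O9-C7 change together or one after the other?

I fix my conventions now. Unless something else is named, an energy here is an electronic energy at B3LYP-D3(BJ)/def2-SVP in the gas phase, and a barrier is counted from the complex of the two partners. Also, bond orders are Wiberg bond orders in the IAO basis and charges are IAO charges.

I take the position of the transition state. The transition state lies at 27% of the stretch of the path in which the bonds change. Judged by how far the bond changes have come, the transition state is early.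

Now the height. The climb comes out as a barrier of 17.2 kcal/mol in electronic energy above the complex of the two partners at B3LYP-D3(BJ)/def2-SVP in the gas phase. Right beside it stands a barrier of 19.1 kcal/mol in electronic energy above the complex of the two partners at ωB97M-V/def2-TZVP//B3LYP-D3(BJ)/def2-SVP in the gas phase.

I go on toward the product end. The atoms to watch now are C4 and C3. C4-C3 is half changed at 40% of the stretch of the path in which the bonds change.

At my next stop I want both gaps in view, the one between C4 and C3 and the one between O9 and C7. 48% into the stretch of the path in which the bonds change, the electronic energy at B3LYP-D3(BJ)/def2-SVP in the gas phase stands at 9.8 kcal/mol above the complex of the two partners; C4-C3 is 1.94 Å long (bond order 0.65), O9-C7 is 2.21 Å long (0.37).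

Now I turn to the oxygen end of the ring. O9-C7 is half changed at 59% of the stretch of the path in which the bonds change.

That leaves my third question. As for the sequence, along the path C4-C3 changes before O9-C7. I also want the overall form of the change. Along the path the bonds change in one stage.

I push on to the last stop I need, and I read the same two distances there. 98% into the stretch of the path in which the bonds change, the electronic energy at B3LYP-D3(BJ)/def2-SVP in the gas phase stands at 35.9 kcal/mol below the complex of the two partners; C4-C3 is 1.54 Å long (bond order 0.99), O9-C7 is 1.56 Å long (0.85). The point at 98% of that stretch is not the path's end: its energy stands 7.7 kcal/mol above the minimum at the product end of the path. The calculation gives a reaction energy in electronic energy between the minima at the two ends of the path at B3LYP-D3(BJ)/def2-SVP in the gas phase that comes to -43.6 kcal/mol. On the same geometries the more reliable ωB97M-V/def2-TZVP gives this step a reaction energy of -53.8 kcal/mol.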